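The question: in `C/[C:2](=[N:9]/[CH:5]=[CH:1]/O)[C:3](N)=O>>C[C-:2]=[N+:9]=[CH:5][CH:1](O)[C:3](N)=O`, where C2 carries a methyl group and the amide carbon C3, and C1 carries a hydroxyl group, which bonds change, and how far does the computed barrier depend on the method? The class of this step gathers steps that start from one molecule, drawn from a public data set and recomputed alike, in each of which, as here, a carbon-carbon bond forms, a carbon-carbon bond breaks, a carbon-nitrogen single bond becomes a double bond and a carbon-carbon double bond becomes a single bond. The sorting looks at the changing bonds and at which of them share an atom, at nothing beyond in the molecule; the members hold up to 9 non-hydrogen atoms.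

The reactant is an open chain. C2 is joined by a double bond to N9, N9 is singly bonded to C5, and C5 is joined by a double bond to C1, so N9 and C5 lie between the two carbons that exchange C3. C5 and C1 each carry one hydrogen. C3 is the carbonyl carbon of a primary amide group, with its oxygen and its amino group attached, and its one link to the chain runs to C2. In the step the C3-C2 bond breaks and the C3-C1 bond forms, which carries the whole amide group from C2 to C1. C1-C5 drops to a single bond and C5-N9 rises to a double bond. In the product C1 bears the amide group in addition to its hydroxyl group and hydrogen, C2 bears a formal negative charge and N9 a formal positive charge.

Geometries from B3LYP-D3(BJ)/def2-SVP; on them electronic energies in the gas phase, barriers from the minimum at the reactant end of the path. 56.3 kcal/mol at B3LYP/def2-SVP, 55.7 kcal/mol at B3LYP-D3(BJ)/def2-SVP: this step's barrier moves by -0.6 kcal/mol between the two. Eight of ten of the 38 steps of its class computed alike show a move between -2.3 kcal/mol and +0.2 kcal/mol, with a median of -1.1 kcal/mol: this step lies inside that span. Here the allowance outweighs the class's median move, -1.1 kcal/mol; for a next step of this class computed alike, add the class's median to its barrier at B3LYP/def2-SVP and allow 1.3 kcal/mol either way for the barrier at B3LYP-D3(BJ)/def2-SVP: of the steps counted, eight of ten or more bear that out. If nothing is added, this step's barrier at B3LYP/def2-SVP is 0.6 kcal/mol off the one at B3LYP-D3(BJ)/def2-SVP; the sum with the median, 55.2 kcal/mol, is 0.5 kcal/mol off, within the allowance. This step belongs to the 38 steps counted.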